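Question: for the step `C[CH:5]=[C:8]=O.FC[CH:4]=[O:1]>>C[C@@H:5]1[C:8](=O)[O:1][C@H:4]1CF`, which bonds change, and how high is the barrier across the settings computed?

Answer: start from the groups on the reacting atoms. C5 carries a methyl group and one hydrogen, and a double bond ties it to C8. C8 carries a second double bond, to an unlabelled oxygen atom, and bears no other group. These atoms and the methyl group make up the ketene `C[CH:5]=[C:8]=O`. The partner `[O:1]=[CH:4]CF` is an aldehyde. C4 is its carbonyl carbon, with one hydrogen and a fluoromethyl group on it, and O1 is its carbonyl oxygen. The fluorine atom stands on the carbon next to C4, and the carbon of the methyl group stands next to C5. Each partner brings one double bond to the step: C5-C8 in the ketene and C4-O1 in the aldehyde.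

The product `C[C@@H:5]1[C:8](=O)[O:1][C@H:4]1CF` shows how the two are joined. Going round its ring, C5 is bonded to C8, C8 to O1, O1 to C4, and C4 back to C5. The product is a four-membered lactone. C8 ends with two oxygen atoms on it, the unlabelled one still doubly bonded and O1 now in the ring. O1 ends with two carbon neighbours, C8 and C4. The methyl group stays on C5 and the fluoromethyl group stays on C4, so these two groups stand on neighbouring ring carbons. C5 and C4 are both drawn as stereocentres, and each keeps one hydrogen. Every atom of both partners is found in the product, and no hydrogen moves. What the drawings leave open is the height of the barrier of this step.

Each number in a solvent rests on single points at the gas-phase geometries, in electronic energy at B3LYP-D3(BJ)/def2-SVP, and is set against the gas phase; the barrier is counted from the complex of the two partners; up to 0.5 kcal/mol counts as about the same. The calculation finds a barrier of 24.9 kcal/mol in the gas phase. In the conductor-like model acetonitrile lowers the barrier by 0.1 kcal/mol and toluene leaves it unchanged to the tenth of a kcal/mol: both count as about the same as in the gas phase. In SMD acetonitrile lowers the barrier by 0.3 kcal/mol and toluene lowers it by 0.1 kcal/mol: both count as about the same as in the gas phase. The conductor-like model and SMD lie within 0.5 kcal/mol of each other in the barrier, for each solvent. Charges are IAO charges. The labelled atoms are C5, the ketene carbon bearing the methyl group, C8, the ketene carbon that carries the unlabelled oxygen, C4, the aldehyde carbon bearing the fluoromethyl group, and O1, the aldehyde oxygen; at them C5-C4 and C8-O1 form, C5-C8 drops to a single bond and C4-O1 drops to a single bond. Signs aside, the labelled atoms bear about as much charge at the transition state as at the reactant end of the path. In every 100 steps computed alike whose labelled atoms bear about as much charge, signs aside, at the transition state, acetonitrile in the conductor-like model lowers the barrier in 51, raises it in 16 and leaves it about the same in 33: this step belongs to the 33 with about the same barrier; in SMD acetonitrile leaves this step's barrier about the same.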